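`C/[N+:9]([CH2-:4])=[CH:6]/C.[CH:7]#[CH:3]`

Five atoms make up the ring in which the bonds change: C4, N9, C6, C7 and C3. Trust none of them until the drawing has been read: `C/[N+:9]([CH2-:4])=[CH:6]/C.[CH:7]#[CH:3]>>C[N:9]1[CH2:4][CH:3]=[CH:7][C@H:6]1C`. As drawn, from left to right, this step is a 1,3-dipolar cycloaddition of an azomethine ylide to an alkyne.

Read the left side atom by atom. N9 carries a methyl group and stands between C4 and C6, with a formal plus charge on N9 and a formal minus charge on the methylene end C4. C6 holds one hydrogen and the second methyl group, and C6-N9 is drawn double. The other partner consists of C7 and C3 alone, joined by a triple bond, each with one hydrogen.

Now the right side. N9 still carries its methyl group, and it stands in a ring of five atoms, running from N9 through C4, C3, C7 and C6 back to N9. The formal charges are gone, and C3 and C7 share a double bond. The drawing fixes this much: two bonds form, C6-C7 and C4-C3, and C6-N9 drops to a single bond. Heights and distances need numbers.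

The setting, unless another is named: electronic energy, B3LYP-D3(BJ)/def2-SVP, the gas phase, with a barrier measured from the complex of the two partners. By bond order is meant the Wiberg bond order in the IAO basis.

How high is the barrier over which C6-C7 and C4-C3 have to form? The calculation gives a 3.6 kcal/mol barrier at B3LYP-D3(BJ)/def2-SVP in the gas phase, in electronic energy, above the complex of the two partners. Beside it stands a 5.0 kcal/mol barrier at ωB97M-V/def2-TZVP//B3LYP-D3(BJ)/def2-SVP in the gas phase, in electronic energy, above the complex of the two partners.

Where on the path does the transition state lie? 24% of the stretch of the path in which the bonds change lies before the transition state. And how far have the two forming bonds come at that spot? At the transition state the two forming bonds stand, on average, at 19% of their change in bond order; under 40% counts as early and over 60% as late, so it is early; the per cent of the stretch measures something else, the place on the way.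

What do the distances at C6-C7 and C4-C3 say once the energy has passed below the complex? 50% of the way along the stretch of the path in which the bonds change, the electronic energy at B3LYP-D3(BJ)/def2-SVP in the gas phase lies 6.8 kcal/mol below the complex of the two partners; C6-C7 measures 2.18 Å (bond order 0.55), C4-C3 measures 2.18 Å (0.58).

Do these two bonds change one after the other, or side by side? Along the path C4-C3 and C6-C7 change together. At what point does each of them reach the middle of its change? C6-C7 reaches half of its change at 48% of the stretch of the path in which the bonds change, and C4-C3 reaches half of its change at 47% of that stretch.

How long are C6-C7 and C4-C3 towards the far side of the stretch? 97% of the way along the stretch of the path in which the bonds change, the electronic energy at B3LYP-D3(BJ)/def2-SVP in the gas phase lies 67.1 kcal/mol below the complex of the two partners; C6-C7 measures 1.64 Å (bond order 0.94), C4-C3 measures 1.62 Å (0.97). From the point at 97% of that stretch the energy has 13.3 kcal/mol yet to fall to the minimum at the product end of the path. The step comes to a -80.4 kcal/mol reaction energy at B3LYP-D3(BJ)/def2-SVP in the gas phase, in electronic energy, between the minima at the two ends of the path.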